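`c1cc(F)c[cH:5][c:11]1-[n:7]1[c:4](n[n:3][c:1]1-[c:9]1[c:2]2c([nH]c(=O)[cH:10]1)[nH]c(=O)[nH]c2=[O:8])SC(=O)CCl`

Which groups sit beside the bond C9-C1, the bond that joins the triazole to the fused pyridone in this molecule? `c1cc(F)c[cH:5][c:11]1-[n:7]1[c:4](n[n:3][c:1]1-[c:9]1[c:2]2c([nH]c(=O)[cH:10]1)[nH]c(=O)[nH]c2=[O:8])SC(=O)CCl` Next to the axis, C2 belongs to a fused ring, C10 bears a hydrogen, N7 bears an aryl ring and N3 is bare. The fluorophenyl ring hangs on N7, the thioester group on C4 lies at the far side of the triazole, and the carbonyl oxygen O8 sits on the carbon attached to C2. No bond forms or breaks: this is the passage of two joined aromatic rings through one plane. The moving part is the single bond C9-C1: the rings turn against each other about it, from the start through the saddle point to the end, and both ends of the path carry the same drawing. The neural network potential OrbMol v2 provided the energies and geometries.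

Working from the drawing alone, the forecaster read both sides of the moving bond as crowded, with the carbonyl oxygen O8 pointing almost straight at the triazole from its peri position. The forecaster therefore pictured a strongly twisted resting geometry, with O8 staying clear of N3 and of the aryl group on N7, perhaps gaining a little from sitting over the electron-poor carbon C1. The pull of conjugation toward planarity seemed too weak to overcome this crowding. The flat form in question looked like the easier passage, with the bulky carbonyl beside the bare nitrogen and the small hydrogen beside the aryl-bearing nitrogen. It still looked costly, for O8 and the lone pair on N3 were forced together with no hydrogen to relieve their repulsion, while H10 pressed against N7 and the ipso carbon of the aryl ring. Splaying of the exocyclic angles and some puckering were thought to absorb part of the strain, and some conjugation was thought to return. On those grounds the forecaster settled on a barrier of moderate size.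

How does the molecule pass through the saddle point? At the transition state C2 faces N3 and C10 faces N7. At the transition state the twist about C9-C1 comes to 20°; it is about 65° at the start and about 65° at the end. The dihedral angle C2-C9-C1-N7 is -154° at the transition state. How does the bond C9-C1 itself behave? C9-C1 is 1.48 Å at all three points. Which contacts stand out at the saddle point? On the edge where C2 faces N3, the closest contact at the transition state is O8···N3 at 2.71 Å. Where C10 passes N7, the nearest approach is H10···C11 at 2.34 Å. What else moves? A turn about N7-C11 comes with the motion.

What does the passage cost? The scale is gas-phase electronic energy, from the starting minimum. The computation returns a barrier of 16.9 kcal/mol. The path was traced from a single starting conformer. The calculation also gives a barrier of 15.3 kcal/mol for the way back. The end lies 1.6 kcal/mol above the start. The potential approximates ωB97M-V/def2-TZVPD.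

How did the forecast fare? For the twist at the start the guess, 65°, equals what was computed. The guess for the barrier, 10.0 kcal/mol, lay 6.9 kcal/mol too low. The passage with C2 facing N7 was not computed.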